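Which bonds change in the step `C1CC([C:2]2=[CH:9][CH:1]=[CH:6][CH2:7][S:8]2)C1>>C1CC([C:2](=[S:8])/[CH:9]=[CH:1]\[CH:6]=[CH2:7])C1`, and what barrier does the calculation give for it?

The bond to be broken is S8-C7, and the bonds to be made are the new double bonds S8-C2, C7-C6 and C1-C9. As drawn, from left to right, this step is a six-electron ring opening of a 2H-thiopyran, in which the bond from sulfur to the saturated ring carbon breaks, to an open-chain thiocarbonyl compound with a cis middle double bond. The reactant is a six-membered ring of five carbons and one sulfur, in which S8 links the saturated ring carbon C7 to C2, and the double bonds stand at C9-C2 and C6-C1. C2 also carries a cyclobutyl group, joined through one of the four ring carbons of that group, while C9, C1 and C6 each bear one hydrogen and C7 bears two. In the product, C6-C1 drops to a single bond and C9-C2 drops to a single bond as well. C2 is now a thiocarbonyl carbon that bears S8, the cyclobutyl group and the open chain, and C7 is a methylene end.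

Electronic energies in the gas phase, barriers from the reactant at its lowest located minimum; both levels on geometries from B3LYP-D3(BJ)/def2-SVP. 27.0 kcal/mol at B3LYP/def2-SVP, 27.1 kcal/mol at B3LYP-D3(BJ)/def2-SVP: this step's barrier moves by +0.1 kcal/mol between the two. That move has a median of +0.1 kcal/mol in its class (290 steps computed alike) and runs from -0.1 kcal/mol to +0.5 kcal/mol in eight of ten: this step lies inside that span. Little comes from the class's median move, +0.1 kcal/mol, so look to the allowance; for a next step computed alike expect the barrier at B3LYP-D3(BJ)/def2-SVP within 0.4 kcal/mol of its barrier at B3LYP/def2-SVP plus the class's median: the sum lay that near in eight of ten or more of the steps counted. With nothing added this step's barriers at B3LYP/def2-SVP and at B3LYP-D3(BJ)/def2-SVP lie 0.1 kcal/mol apart; the median puts the sum at 27.1 kcal/mol, a distance of 0.0 kcal/mol: within the allowance. This step is itself among the 290 steps counted. B3LYP-D3(BJ)/def2-SVP puts this step's barrier too low: on the same geometries ωB97M-V/def2-TZVP gives 34.1 kcal/mol.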